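`c1cc([C+]([CH:3]=[CH2:7])[CH:1]=[CH2:2])co1>>c1cc(C2=[CH:1][CH2:2][CH2:7][CH+:3]2)co1`

`c1coc([C+]([CH:3]=[CH2:7])[CH:1]=[CH2:2])c1>>c1coc(C2=[CH:1][CH2:2][CH2:7][CH+:3]2)c1`

Taken from left to right as drawn, each of the two reactions is a 4 pi electrocyclic ring closure of a pentadienyl cation.

The same in the 3-furyl member and the 2-furyl member: the labelled atoms and the bonds that change between them, so I note those once for both. Left-hand side: an open-chain cation, its formal positive charge on an unlabelled carbon that carries a furan ring and two vinyl arms, one made of C1 and C2, the other of C3 and C7. Right-hand side: a cation built on a five-membered carbon ring with the furan ring as its substituent. New on the right are the C7-C2 bond, which closes the ring, and a double bond between C1 and the unlabelled carbon. Gone are the two vinyl double bonds: C7-C3 drops to a single bond, and C1-C2 drops to a single bond. The formal positive charge now stands on C3. The changed group is the furyl group, by its point of attachment: in the 2-furyl member the attached furan carbon is bonded directly to the ring oxygen, and in the 3-furyl member one ring carbon lies between them. On both sides the group sits on the unlabelled carbon, an end of the new double bond. C1 and C3 are next to that carbon; C2 and C7 are further off.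

Either member's reaction energy is a difference between the reactant and the product, each at its lowest located minimum: right-hand side less left-hand side; the structures of reactants and products were optimised once, at B3LYP-D3(BJ)/def2-SVP, and their harmonic frequencies come from that level too; the level B3LYP-D3(BJ)/def2-SVP and the gas phase are common to the four reaction energies; reaction energies are ranked with their signs, the more negative being the lower, and not ranked at 1.0 kcal/mol or less apart; in the zero-point-corrected energy each molecule's electronic energy is raised by the zero-point energy of its harmonic vibrations.

The 3-furyl member has a reaction energy of -7.4 kcal/mol in electronic energy, the 2-furyl member one of -2.9 kcal/mol: a difference of 4.5 kcal/mol, and the 3-furyl member lies lower.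

In the zero-point-corrected energy, -7.1 kcal/mol is computed as the reaction energy of the 3-furyl member, -2.8 kcal/mol as that of the 2-furyl member; the two differ by 4.3 kcal/mol, with the 3-furyl member the lower.

Subtracting the 3-furyl member's reaction energy from the 2-furyl member's gives the energy of a formal exchange: the 2-furyl member's reaction forwards, the 3-furyl member's backwards.

Between electronic energy and the zero-point-corrected energy the shifts in reaction energy are +0.3 kcal/mol for the 3-furyl member, +0.1 kcal/mol for the 2-furyl member; the difference reads +4.5 kcal/mol in electronic energy and +4.3 kcal/mol in the zero-point-corrected energy and so changes by 0.2 kcal/mol.

For 46 counted pairs from 33 reactions of the class, one reaction energy shifts by 0.6 kcal/mol and a pair's difference by 0.3 kcal/mol (median sizes); in eight pairs out of ten the difference changes by 0.4 kcal/mol at most; ranking is possible in electronic energy for 44 pairs: in the zero-point-corrected energy the ranking comes out the same in 44, opposite in none, too close to call in none; this pair was itself counted for the class.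

If a further pair from the class is to be judged, the difference in the zero-point-corrected energy can be put equal to the one in electronic energy, a rule that is off by 0.4 kcal/mol or less eight times out of ten; of the 44 ranked pairs the ranking survives in 44; for a single reaction energy the median shift is 0.6 kcal/mol: at least twice a difference's 0.3 kcal/mol; whether the harmonic treatment is right in itself, these counts do not say.

For this pair the rule is off by 0.2 kcal/mol, a miss within the 0.4 kcal/mol that covers eight pairs in ten; the ranking is the same both times: the 3-furyl member lies lower in electronic energy and in the zero-point-corrected energy.

How often such an estimate holds was counted on some computed cases of the class; for further cases it may hold less often.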